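In the reaction `c1csc([C:9]#[N+:8][O-:7])c1.C[C:6]#[C:4]CO>>C[c:6]1[o:7][n:8][c:9](-c2cccs2)[c:4]1CO`, a thiophene ring sits directly on C9, the carbon end of a chain of C9, N8 and O7 that carries a formal positive charge on N8 and a formal negative charge on O7. In the partner, the triple bond C4-C6 has a methyl group on C6 and a hydroxymethyl group on C4. The step drawn here, read from left to right, is a 1,3-dipolar cycloaddition of a nitrile oxide to an alkyne. Two bonds form, C9-C4 and O7-C6, and at the transition state the reacting atoms form a ring of five atoms. The product is a ring holding O7 and N8 side by side, with the thiophene ring on C9, the hydroxymethyl group on C4 and the methyl group on C6.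

The drawing gives no height for the saddle point between these structures. How high is it? How far does the quoted figure move when the bare electronic energy gives way to zero-point energy, enthalpy and free energy? And what do the treatment of low modes and the standard state do to it?

To fix the terms, energies are given in electronic energy at ωB97M-V/def2-TZVP//B3LYP-D3(BJ)/def2-SVP in the gas phase and a barrier is counted from the separated molecules, unless something else is named. The calculation arrives at a 14.1 kcal/mol barrier at ωB97M-V/def2-TZVP//B3LYP-D3(BJ)/def2-SVP in the gas phase, in electronic energy, above the separated molecules. The first step away from it brings a 14.7 kcal/mol barrier at ωB97M-V/def2-TZVP//B3LYP-D3(BJ)/def2-SVP in the gas phase, in electronic energy with zero-point energy, above the separated molecules. Enthalpy comes next, with a 14.4 kcal/mol barrier at ωB97M-V/def2-TZVP//B3LYP-D3(BJ)/def2-SVP in the gas phase, in enthalpy, above the separated molecules. The free energy of the same saddle point gives a 28.0 kcal/mol barrier at ωB97M-V/def2-TZVP//B3LYP-D3(BJ)/def2-SVP in the gas phase, in free energy (harmonic, 1 atm), above the separated molecules. Set against the bare electronic energy, the barrier, counted from the separated molecules, rises by 13.9 kcal/mol when free energy (harmonic, 1 atm) takes the place of electronic energy at B3LYP-D3(BJ)/def2-SVP in the gas phase.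

The treatment of low modes after Grimme gives each vibration an entropy between that of a harmonic oscillator and that of a free rotor, nearer the rotor the softer the vibration, while zero-point energy and enthalpy stay harmonic. Applied to this saddle point, it yields a 28.4 kcal/mol barrier at ωB97M-V/def2-TZVP//B3LYP-D3(BJ)/def2-SVP in the gas phase, in free energy (low modes after Grimme, 1 atm), above the separated molecules. The other standard state appears in two figures, a 26.1 kcal/mol barrier at ωB97M-V/def2-TZVP//B3LYP-D3(BJ)/def2-SVP in the gas phase, in free energy (harmonic, 1 M), above the separated molecules and a 26.5 kcal/mol barrier at ωB97M-V/def2-TZVP//B3LYP-D3(BJ)/def2-SVP in the gas phase, in free energy (low modes after Grimme, 1 M), above the separated molecules.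

Where does the step lead? The step ends with a -78.6 kcal/mol reaction energy at ωB97M-V/def2-TZVP//B3LYP-D3(BJ)/def2-SVP in the gas phase, in electronic energy, between the minima at the two ends of the path. The calculation also has a -73.3 kcal/mol reaction energy at B3LYP-D3(BJ)/def2-SVP in the gas phase, in electronic energy, between the minima at the two ends of the path.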